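In `O=[C:5]1[CH2:4][C@H:7](c2ccc(C(F)(F)F)cc2)[O:1]1>>O=[C:5]=[O:1].FC(F)(F)c1ccc([CH:7]=[CH2:4])cc1`, C7 bears one hydrogen and a phenyl ring with a trifluoromethyl group in the para position, C4 is a methylene carbon with two hydrogens, C5 bears a carbonyl oxygen, and O1 carries nothing beyond its two ring bonds. The step drawn here, read from left to right, is a loss of carbon dioxide from a beta-lactone ([2+2] cycloreversion to an alkene). The reactant is one neutral molecule with one ring of four atoms, which run O1, C5, C4, C7 around the ring and back to O1. C5 is the carbonyl carbon of that ring, joined to C4 on one side and to O1 on the other. The carbonyl oxygen on C5 lies outside the ring, and its bond to C5 is drawn as a double bond on both sides of the arrow. C7 is the one stereocentre of the reactant, drawn with a defined configuration. The two ring bonds that share no atom are the ones lost: C4-C5 breaks and C7-O1 breaks. Each of the other two ring bonds stays in place and changes its order: C4-C7 rises to a double bond, and O1-C5 rises to a double bond. No bond to hydrogen stands among the bonds that change, and the phenyl ring stays attached to C7 throughout. One molecule gives two neutral ones: in carbon dioxide, C5 now bears O1 and the carbonyl oxygen through two double bonds; in the alkene, C7 bears its hydrogen and the substituted phenyl ring, C4 is a methylene end, and no stereocentre remains.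

The geometries come from B3LYP-D3(BJ)/def2-SVP; the barriers, electronic energies in the gas phase, count from the reactant at its lowest located minimum. This step's barrier is 33.7 kcal/mol at B3LYP-D3(BJ)/def2-SVP and 30.2 kcal/mol at B3LYP-D3(BJ)/def2-TZVP: it moves by -3.5 kcal/mol. Of its class 166 steps are computed alike: for them that move has a median of -3.1 kcal/mol, and eight of ten lie between -3.9 kcal/mol and -2.3 kcal/mol: this step lies inside that span. The barrier at B3LYP-D3(BJ)/def2-SVP with the class's median added came within 0.8 kcal/mol of the barrier at B3LYP-D3(BJ)/def2-TZVP in eight of ten or more of these steps: allow for as much on a next step of the class. On this step itself 33.7 kcal/mol with the median added gives 30.6 kcal/mol, 0.4 kcal/mol from the 30.2 kcal/mol at B3LYP-D3(BJ)/def2-TZVP: within that allowance. With the geometries unchanged, a better level, ωB97M-V/def2-TZVP, gives this step a barrier of 40.7 kcal/mol.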